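`C[C:3](N)=[O:5].C[NH:8][CH:4](C)[CH3:9]`

On seeing the structures, the forecaster pictured a cyclic group transfer in which all the changes would happen within one ring. The drawn structures fix what has to change. N8-C3 forms and H9-O5 forms, while C9-H9 breaks and C4-N8 breaks; propene leaves, and the carbonyl carbon ends up tetrahedral, bearing a hydroxyl group and two nitrogens. The reacting atoms N8, C4, C9, H9, O5 and C3 form a ring of six atoms at the transition state.

The forecaster reasoned that the step should be hard. It argued that a strong bond from carbon to nitrogen would be given up for a weak one. The forecaster thought that the carbonyl carbon would resist addition because its own amino group should share its lone pair with the carbonyl group. In the forecaster's view the tetrahedral product would lie above the amide in energy, and the alkene was expected to offer no compensation. The carbonyl oxygen was thought to be a poor base toward an unactivated alkyl hydrogen, so the hydrogen transfer was expected to be the hardest part of the ring. The forecaster concluded that a costly climb should await the pair. It reasoned that the saddle point of such a step would look like the products. C4-N8 should then be stretched a good way, and H9-O5 was expected to be fairly short already.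

Now the calculation, beginning with the names of the two molecules: partner A is `C[C:3](N)=[O:5]`, which bears C3 and O5, and partner B is `C[NH:8][CH:4](C)[CH3:9]`, which bears H9, C4, N8 and C9. The geometry of the saddle point comes before any energy. The bond from the isopropyl carbon to nitrogen starts with C4-N8 at 1.46 Å at the reactant end of the path, and the optimised saddle point has C4-N8 at 1.79 Å at the transition state. The forecast of 2.05 Å for C4-N8 was 0.26 Å too long. The hydrogen in flight is found between carbon and oxygen, with C9-H9 at 1.51 Å and H9-O5 at 1.14 Å. On the bond to oxygen, the forecast of 1.25 Å for H9-O5 was 0.11 Å too long, which counts as a hit. The new bond from nitrogen to the carbonyl carbon appears as N8-C3 at 1.56 Å.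

Lengths alone leave open how far each bond has come, and bond orders speak to that; by bond order is meant the Wiberg bond order in the IAO basis, by charge the IAO charge, at B3LYP-D3(BJ)/def2-SVP. In these terms N8-C3 has made 84% of its change in bond order at the transition state, whereas C4-N8 has made 38% of its change in bond order. For the hydrogen transfer, C9-H9 has made 63% of its change in bond order and H9-O5 has made 61% of its change in bond order. Over the whole ring, the four forming and breaking bonds have made 61% of their change in bond order on average. As to the sequence of events, along the path the bonds change in one stage, and along the path C4-N8 lags behind N8-C3. Regarding the position of the saddle point on the path, the blind forecast that the transition state would be late holds: the saddle point is late.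

The energies remain, and their convention has to be named: barriers are counted from the complex of the two partners; unless something else is named they are given in electronic energy, in the gas phase, at ωB97M-V/def2-TZVP//B3LYP-D3(BJ)/def2-SVP. Between the two ends the calculation finds a reaction energy in electronic energy between the minima at the two ends of the path at ωB97M-V/def2-TZVP//B3LYP-D3(BJ)/def2-SVP in the gas phase that comes to 24.3 kcal/mol. The climb to the saddle point comes out as a barrier of 62.3 kcal/mol in electronic energy above the complex of the two partners at ωB97M-V/def2-TZVP//B3LYP-D3(BJ)/def2-SVP in the gas phase. The blind forecast of 56.0 kcal/mol for the barrier in electronic energy above the complex of the two partners at ωB97M-V/def2-TZVP//B3LYP-D3(BJ)/def2-SVP in the gas phase was 6.3 kcal/mol too low.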